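Notes to self, reading the adduct as drawn, `CCC[N+:1]([B-:5](F)(F)[CH2:3][CH:8]=[CH2:2])=[CH2:6]`: N1 carries a propyl group, B5 and a double bond to the methylene carbon C6, and it holds the formal plus charge. B5 holds the formal minus charge and carries two fluorines, N1 and the allyl group. That allyl group is attached through its methylene carbon C3; C8 is its middle carbon, with one hydrogen, and C2 is its terminal methylene carbon, double-bonded to C8. The product as drawn is `CCC[N:1]([B:5](F)F)[CH2:6][CH2:2][CH:8]=[CH2:3]`. As drawn, from left to right, this step is a transfer of the allyl group from boron to the imine carbon within the adduct of an allylborane with an imine, over a ring of six, giving an aminoborane.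

The bond to watch is C2-C6, new between the terminal allyl carbon and the imine carbon. C3-B5 breaks. On the allyl side, C2-C8 drops to a single bond and C8-C3 rises to a double bond. On the imine side, N1-C6 drops to a single bond. At the saddle point the reacting atoms N1, B5, C3, C8, C2 and C6 form a ring of six, a boat. In the product both formal charges are gone: B5 bears just the two fluorines and N1, and N1 now holds a butenyl chain through C6, with C3 as the methylene end of its double bond.

One level throughout, B3LYP-D3(BJ)/def2-SVP, geometries and harmonic frequencies included; 298.15 K, an ideal gas at 1 atm; in this class one molecule passes through the saddle point; each barrier is taken from the reactant at its lowest located minimum. From electronic to Gibbs free energy a barrier adds three changes: zero-point energy, thermal enthalpy, and entropy times minus the temperature. In free energy the barrier of this step reads 12.8 kcal/mol, in electronic energy 11.2 kcal/mol: they differ by the correction, +1.6 kcal/mol. Over 192 counted steps of the class: a median correction of +1.6 kcal/mol, +1.0 kcal/mol to +2.4 kcal/mol for four in five; this step's correction lies inside that range. On a further step of the class add 1.6 kcal/mol to the electronic barrier and keep a margin of 0.8 kcal/mol: that held in at least four of five counted steps. Checked on this step itself: 12.8 kcal/mol from the rule, 12.8 kcal/mol from the calculation, a distance of 0.0 kcal/mol, inside the margin.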